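Drawn in full, the step is `COC(=O)C[C@:6]1(C)[CH2:2][N:4](C)[C:3]1=O>>COC(=O)C[C:6](C)=[CH2:2].C[N:4]=[C:3]=O`. The reactant holds a four-membered ring. C6 is a quaternary ring carbon: it bears a methyl group and a methylene that leads on to the methyl ester group. C2 is a plain ring methylene bonded to N4, N4 carries a methyl group, and C3 is the ring carbonyl carbon. C6-C3 and C2-N4 are the two bonds that break. In the products C6-C2 rises to a double bond, and N4-C3 rises to a double bond as well. The step drawn here, read from left to right, is a [2+2] cycloreversion of a beta-lactam to an alkene and an isocyanate.

How high is the saddle point that separates this ring from the two fragments, and does one number answer that? Which kind of energy is quoted, and from which starting point does the count begin? Unless something else is named, an energy here is an electronic energy at ωB97M-V/def2-TZVP on geometries from B3LYP-D3(BJ)/def2-SVP in the gas phase and a barrier is counted from the reactant at its lowest located minimum. For the step as drawn, the calculation finds a barrier of 58.8 kcal/mol at ωB97M-V/def2-TZVP//B3LYP-D3(BJ)/def2-SVP in the gas phase, in electronic energy, above the reactant at its lowest located minimum.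

The first variation concerns the kind of energy. Zero-point energy brings a barrier of 55.9 kcal/mol at ωB97M-V/def2-TZVP//B3LYP-D3(BJ)/def2-SVP in the gas phase, in electronic energy with zero-point energy, above the reactant at its lowest located minimum. Next in the sequence stands a barrier of 56.0 kcal/mol at ωB97M-V/def2-TZVP//B3LYP-D3(BJ)/def2-SVP in the gas phase, in enthalpy, above the reactant at its lowest located minimum. The level that supplied the geometries can be asked the same question. At B3LYP-D3(BJ)/def2-SVP in the gas phase, electronic energy with zero-point energy in place of electronic energy lowers the barrier, counted from the reactant at its lowest located minimum, by 2.9 kcal/mol. At B3LYP-D3(BJ)/def2-SVP in the gas phase, enthalpy in place of electronic energy lowers the barrier, counted from the reactant at its lowest located minimum, by 2.8 kcal/mol.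

The quantity that comes next is the difference between the transition state and the reactant that enters the rate expression of transition-state theory. With harmonic vibrations the calculation arrives at a barrier of 55.8 kcal/mol at ωB97M-V/def2-TZVP//B3LYP-D3(BJ)/def2-SVP in the gas phase, in free energy (harmonic, 1 atm), above the reactant at its lowest located minimum. Next is the treatment of the low modes, with a barrier of 55.8 kcal/mol at ωB97M-V/def2-TZVP//B3LYP-D3(BJ)/def2-SVP in the gas phase, in free energy (low modes after Grimme, 1 atm), above the reactant at its lowest located minimum. The standard state is the remaining choice, and the harmonic treatment there carries a barrier of 55.8 kcal/mol at ωB97M-V/def2-TZVP//B3LYP-D3(BJ)/def2-SVP in the gas phase, in free energy (harmonic, 1 M), above the reactant at its lowest located minimum. The low-mode treatment at that standard state carries a barrier of 55.8 kcal/mol at ωB97M-V/def2-TZVP//B3LYP-D3(BJ)/def2-SVP in the gas phase, in free energy (low modes after Grimme, 1 M), above the reactant at its lowest located minimum.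

From where is the count made? The step starts from one molecule, so there are no separated partners to choose between. The path has a minimum of its own at its reactant end, and that starting point carries a barrier of 58.8 kcal/mol at ωB97M-V/def2-TZVP//B3LYP-D3(BJ)/def2-SVP in the gas phase, in electronic energy, above the minimum at the reactant end of the path.

Two molecules leave the path, the alkene `C=C(C)CC(=O)OC` and the isocyanate `CN=C=O`. The step has a 15.2 kcal/mol reaction energy at ωB97M-V/def2-TZVP//B3LYP-D3(BJ)/def2-SVP in the gas phase, in electronic energy, between the minima at the two ends of the path. The geometry level has a 13.2 kcal/mol reaction energy at B3LYP-D3(BJ)/def2-SVP in the gas phase, in electronic energy, between the minima at the two ends of the path.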